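`C[Si](C)(C)[N:4]=[N+:2]=[N-:5].O=C(C(F)(F)F)[CH:7]=[CH2:3]`

A ring of five atoms at the saddle point, N4, N2, N5, C3 and C7, is where the bonds change in `C[Si](C)(C)[N:4]=[N+:2]=[N-:5].O=C(C(F)(F)F)[CH:7]=[CH2:3]>>C[Si](C)(C)[N:4]1[N:2]=[N:5][CH2:3][C@H:7]1C(=O)C(F)(F)F`. As drawn, from left to right, this step is a 1,3-dipolar cycloaddition of an azide to an alkene.

Reading the drawing: N4 carries the trimethylsilyl group and is one end of the three-nitrogen chain, N5 is the other end, and N2 sits in the middle. In the other molecule, C3 is the bare methylene end of the carbon-carbon double bond, and C7 carries the carbonyl group with its trifluoromethyl group. Two bonds form, N4-C7 and N5-C3. C7-C3 drops to a single bond, and so does N4-N2.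

The saddle point and the minima on both sides were optimised at B3LYP-D3(BJ)/def2-SVP, the geometry's own level. Every other level in these notes is a single point on those geometries. Open questions for later me: how high is the barrier at the geometry's own level, what does each single point do to it, and what does the reaction energy come to at each level?

The setting, unless another is named: electronic energy, B3LYP-D3(BJ)/def2-SVP, the gas phase, with a barrier measured from the separated molecules.

Shifts come before the barriers themselves. There are three other levels to go through, taken one basis set after another. First, with B3LYP-D3(BJ)/def2-SVP as the reference, M06-2X/6-31G(d)//B3LYP-D3(BJ)/def2-SVP gives a barrier, counted from the separated molecules, that is 2.6 kcal/mol higher, in electronic energy in the gas phase. Next in line, with B3LYP-D3(BJ)/def2-SVP as the reference, M06-2X/6-311+G(d,p)//B3LYP-D3(BJ)/def2-SVP gives a barrier, counted from the separated molecules, that is 5.3 kcal/mol higher, in electronic energy in the gas phase. And for the third basis set, with B3LYP-D3(BJ)/def2-SVP as the reference, M06-2X/def2-TZVP//B3LYP-D3(BJ)/def2-SVP gives a barrier, counted from the separated molecules, that is 9.7 kcal/mol higher, in electronic energy in the gas phase.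

Now the barriers, in the same order, starting from the geometry's own level. The calculation gives a barrier of 9.7 kcal/mol above the separated molecules, in electronic energy at B3LYP-D3(BJ)/def2-SVP in the gas phase. The first single point has a barrier of 12.3 kcal/mol above the separated molecules, in electronic energy at M06-2X/6-31G(d)//B3LYP-D3(BJ)/def2-SVP in the gas phase. The second has a barrier of 15.0 kcal/mol above the separated molecules, in electronic energy at M06-2X/6-311+G(d,p)//B3LYP-D3(BJ)/def2-SVP in the gas phase. The third has a barrier of 19.4 kcal/mol above the separated molecules, in electronic energy at M06-2X/def2-TZVP//B3LYP-D3(BJ)/def2-SVP in the gas phase.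

The reaction energies get their own paragraph, with the levels in the same order again. Starting from the geometry's own level, the step has a reaction energy that comes to -20.4 kcal/mol between the separate, relaxed molecules of the two sides, in electronic energy at B3LYP-D3(BJ)/def2-SVP in the gas phase. The first single point has a reaction energy that comes to -27.5 kcal/mol between the separate, relaxed molecules of the two sides, in electronic energy at M06-2X/6-31G(d)//B3LYP-D3(BJ)/def2-SVP in the gas phase. The second has a reaction energy that comes to -23.5 kcal/mol between the separate, relaxed molecules of the two sides, in electronic energy at M06-2X/6-311+G(d,p)//B3LYP-D3(BJ)/def2-SVP in the gas phase. The third has a reaction energy that comes to -19.0 kcal/mol between the separate, relaxed molecules of the two sides, in electronic energy at M06-2X/def2-TZVP//B3LYP-D3(BJ)/def2-SVP in the gas phase.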